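In `[H]/N=C\[N+:7](C)([O-:8])[CH:3](C)C>>[H]/N=C\[N:7](C)[O:8][CH:3](C)C`, the bond to be made is C3-O8 and the bond to be broken is C3-N7. The steps classed with this one are steps that start from one molecule, taken from a public data set and computed anew; they share one pattern of bonds with it: a carbon-oxygen bond forms and a carbon-nitrogen bond breaks. Of a structure only the changing bonds, and which of them have an atom in common, decide on membership; 10 non-hydrogen atoms is the largest member's size. The reactant is an amine oxide, neutral overall, with a formal positive charge on N7 and a formal negative charge on O8. N7 carries four substituents: O8, a methyl group, C3, and the carbon of an iminomethyl group. That iminomethyl carbon bears one hydrogen and is doubly bonded to a nitrogen that also bears one hydrogen. C3 is the methine carbon of an isopropyl group, with one hydrogen and two methyl groups on it. O8 is terminal, bonded to N7 alone. The three reacting atoms form a chain, with C3 bonded to N7 and N7 bonded to O8. The two changing bonds have C3 in common, and the isopropyl group is transferred from N7 to O8. The product is an uncharged alkoxyamine: the new C3-O8 bond gives O8 two neighbours, C3 and N7, while N7 now bears three substituents and no formal charge. Counted from the minimum at the reactant end of the path: electronic energies, gas phase, geometries from B3LYP-D3(BJ)/def2-SVP throughout. +3.8 kcal/mol: by so much this step's barrier moves from B3LYP-D3(BJ)/def2-SVP, 47.8 kcal/mol, to ωB97M-V/def2-TZVP, 51.6 kcal/mol. That move has a median of +0.6 kcal/mol in its class (145 steps computed alike) and runs from -2.4 kcal/mol to +2.8 kcal/mol in eight of ten: this step lies over the upper end of that span. The class moves by +0.6 kcal/mol in the median, by less than its allowance; on a single step the median may help or not; what carries over to a next step computed alike is the barrier at B3LYP-D3(BJ)/def2-SVP plus the class's median, with an allowance of 3.0 kcal/mol, as an estimate of the barrier at ωB97M-V/def2-TZVP: in the class itself that held for eight of ten or more of the steps. On this step itself the barrier at B3LYP-D3(BJ)/def2-SVP lies 3.8 kcal/mol from the one at ωB97M-V/def2-TZVP; the median added brings it to 48.4 kcal/mol, 3.2 kcal/mol away: outside the allowance. This step is one of the 145 steps counted.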